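The forecaster saw the ether `C/C=C/COc1ccc(C)cc1`, the dienone `C=C[C@H](C)[C@H]1C=C(C)C=CC1=O` that comes out of it, and the bonds that change between them. It saw no energy, no distance and no bond order of the calculation. In the labelled form the step is `C/[CH:10]=[CH:12]/[CH2:4][O:6][c:11]1[cH:9][cH:13][c:2](C)[cH:8][cH:3]1>>C[C@@H:10]([CH:12]=[CH2:4])[C@@H:9]1[C:11](=[O:6])[CH:3]=[CH:8][C:2](C)=[CH:13]1`.

What do the drawings alone say? O6 links the ring carbon C11 to the methylene carbon C4. C4 is joined to C12, and C12 to the methyl-bearing C10. C9 is the ring carbon next to C11. The bond O6-C4 breaks and the bond C9-C10 forms. C11-O6 rises to a double bond, and so does C4-C12, while C12-C10 drops to a single bond. The six atoms C10, C12, C4, O6, C11 and C9 make up the reacting array, and its shape at the saddle point is a chair.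

How high should the barrier be? The forecaster reasoned that the ring gives up its cyclic conjugation on the way to the dienone. It expected this cost to make the shift harder than that of an open-chain ether. The methyl group on C10 was expected to add somewhat to the barrier. The methyl group on the ring was thought to change next to nothing.

Where on the path should the saddle point lie? The forecaster judged that the dienone would lie level with the ether or a little above it. It therefore expected a central transition state.

How long should the two bonds be there? The forecaster pictured O6 as keeping partial bonding to both C11 and C4, and it thought that C4 would already carry allylic character. It expected for that reason a moderate stretch of the breaking bond. The forming bond was expected to be the longer of the two, since the forecaster thought that the methyl group on C10 would push the two carbons apart.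

Now the calculation, beginning with the geometry. In the reactant the ether bond is an ordinary one, O6-C4 measuring 1.42 Å at the reactant end of the path. The optimised saddle point has C9-C10 measuring 2.23 Å at the transition state. On this distance, the forecast of 2.30 Å for C9-C10 is 0.07 Å longer than the calculated value and counts as a hit.

The other bond comes next: the same structure shows O6-C4 measuring 2.20 Å. The forecast of 1.95 Å for O6-C4 is 0.25 Å shorter than the calculated value.

How far has each bond come? A word on the measures is needed here: the charges are IAO charges and the bond orders are of Wiberg's kind, in the IAO basis. By these bond orders, O6-C4 has covered 74% of the way to its product bond order at the transition state, whereas C9-C10 has covered 39% of the way to its product bond order. For the pair, the two forming and breaking bonds have made 57% of their change in bond order on average. As to the place of the saddle point on the path, the blind forecast that the transition state would be central holds: the transition state is central.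

What does the climb cost? The convention for the energies is this: unless something else is named, an energy here is an electronic energy at B3LYP-D3(BJ)/def2-SVP in the gas phase, and a barrier is counted from the reactant at its lowest located minimum. With other functionals on the same structures, the calculation finds a barrier in electronic energy above the reactant at its lowest located minimum at B3LYP/6-31G(d)//B3LYP-D3(BJ)/def2-SVP in the gas phase that comes to 36.8 kcal/mol. A further one yields a barrier in electronic energy above the reactant at its lowest located minimum at M06-2X/6-311+G(d,p)//B3LYP-D3(BJ)/def2-SVP in the gas phase that comes to 39.5 kcal/mol. At the level of the geometry itself the saddle point stands at a barrier in electronic energy above the reactant at its lowest located minimum at B3LYP-D3(BJ)/def2-SVP in the gas phase that comes to 33.9 kcal/mol. Concerning that height, the blind forecast of 32.0 kcal/mol for the barrier in electronic energy above the reactant at its lowest located minimum at B3LYP-D3(BJ)/def2-SVP in the gas phase lies 1.9 kcal/mol under the calculated value and counts as a hit.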